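`[n:9]12[n:1]c(COc3ccnc(c3)C(F)(F)F)cc2nc([cH:7][c:2]1-[c:10]1[c:4](cc(c[cH:3]1)F)[F:8])C(=O)N`

The part that moves is the C10-C2 bond, the link between a fluorinated benzene ring and a fused bicyclic heteroaromatic core. Here is the whole molecule: `[n:9]12[n:1]c(COc3ccnc(c3)C(F)(F)F)cc2nc([cH:7][c:2]1-[c:10]1[c:4](cc(c[cH:3]1)F)[F:8])C(=O)N`. No bond forms or breaks: this is a rotation about the bond that joins two aromatic rings, through the plane. My notes start at the axis and work outward, with the ring atoms on each side of it. OrbMol v2 (a neural network potential) gave the geometries and energies. Of the four atoms beside the axis, N9 belongs to a fused ring, C7 bears a hydrogen, C4 bears a fluorine and C3 bears a hydrogen. C2, C7 and N9 belong to one ring of the core, while N1 sits in the neighbouring ring, bonded directly to N9. The benzene ring carries its second fluorine on the carbon straight across from C10, out on the line of the axis and away from both edges. Two further groups hang off the core. A primary carboxamide sits on the carbon bonded to C7, one atom back from the edge. A methylene-oxygen linker starts on the carbon bonded to N1 and runs out to a pyridine ring bearing a trifluoromethyl group.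

The drawing leaves plenty open, and I want these answered. How far do the ring planes sit from each other at the ends of the path, and how far at the top? Which atoms line up when the rings pass? What is the tightest contact on each edge? Does the axis bond change length, and does the angle at C10 open up? What does the passage cost, and do the ends come out level?

Now the shape, point by point. The twist of one ring against the other moves from about 50° through 1° in the transition structure to about 50°. In the flat form C4 lines up with C7, and C3 with N9. The torsion angle C4-C10-C2-N9 is -178° at the transition state. On the edge where C4 faces C7, the closest contact at the transition state is F8···H7 at 1.99 Å. At the transition state, where C3 meets N9, H3···N1 is down to 2.04 Å. C10-C2 stands at 1.49 Å at the saddle point, against 1.47 Å in the first minimum and 1.47 Å in the second minimum. The angle C4-C10-C2 is 121° in the first minimum, 122° in the transition structure and 120° in the second minimum. The potential approximates ωB97M-V with def2-TZVPD. That leaves the energies, taken in order along the path. The scale is gas-phase electronic energy, from the first minimum. Between its ends the path crosses a saddle point 5.7 kcal/mol above the start. The path started from one starting conformer. The end lies at 0.8 kcal/mol against the start, which counts as level. The passage with C4 facing N9 was not computed.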